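The bonds to be made in `[CH:2]#[N+:7][NH-:9].COC[C:3](COC)=[O:8]>>COC[C:3]1(COC)[NH:9][N:7]=[CH:2][O:8]1` are C2-O8 and N9-C3, and no bond has to be broken outright. As drawn, from left to right, this step is a 1,3-dipolar cycloaddition of a nitrile imine to a carbonyl group. The nitrile imine on the left, `[CH:2]#[N+:7][NH-:9]`, is a chain of three heavy atoms: C2 has a triple bond to N7, N7 bears the formal positive charge, and N9 bears the formal negative charge. A single hydrogen is the only substituent at C2, and likewise at N9. Its partner, `COC[C:3](COC)=[O:8]`, is a symmetrical ketone in which C3 has a double bond to O8 and carries two methoxymethyl groups, one on each side. The right-hand side is one neutral molecule, `COC[C:3]1(COC)[NH:9][N:7]=[CH:2][O:8]1`, with a five-membered ring that runs through C3, N9, N7, C2 and O8. Neither formal charge remains in it. The new bond C2-O8 ties the carbon end of the nitrile imine to the carbonyl oxygen, and the new bond N9-C3 ties its nitrogen end to the carbonyl carbon. C2-N7, triple on the left, is drawn as a double bond on the right. O8-C3 drops to a single bond. In the product C3 is bonded to O8, N9 and the methylene carbons of both methoxymethyl groups. The comparison is of electronic energies in the gas phase; by reaction energy is meant the difference between the separate, relaxed molecules of the two sides; both levels are run on one set of geometries, from B3LYP-D3(BJ)/def2-SVP. From M06-2X/def2-TZVP to ωB97M-V/def2-TZVP this step's reaction energy goes from -56.8 kcal/mol to -58.3 kcal/mol, a shift of -1.5 kcal/mol. In this class, with 67 steps counted, the shift has a median of -2.0 kcal/mol, eight of ten from -2.9 kcal/mol to -1.3 kcal/mol; this step is among those counted and lies inside that span. As to a further step of the class, the estimate of the reaction energy at ωB97M-V/def2-TZVP is the value at M06-2X/def2-TZVP less 2.0 kcal/mol, usually to within 0.9 kcal/mol, that span's farthest reach from its median; it is the shift's spread that the margin measures: how near either level comes to the true value is another matter. Worked on this step, -56.8 kcal/mol less 2.0 kcal/mol makes -58.8 kcal/mol; the calculation at ωB97M-V/def2-TZVP has -58.3 kcal/mol; the two values lie 0.5 kcal/mol apart, inside the margin.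

How often such an estimate holds was counted on some computed cases of the class; for further cases it may hold less often.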